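Which bonds change in `C[C@H:4]([O:6]N)[C@H:1](C)[NH2:2]>>C[C@@H:4]([NH2:2])[C@@H:1](C)[O:6]N`, what sits at the reacting atoms, and what barrier does the calculation give for the step?

Two bonds have to be made and two broken: C4-N2 and C1-O6 form, while C4-O6 and C1-N2 break. Sorted by what happens to the bonds, this step stands with steps that start from one molecule, from two public data sets, recomputed at one level, in which likewise a carbon-nitrogen bond forms, a carbon-oxygen bond forms, a carbon-nitrogen bond breaks and a carbon-oxygen bond breaks. Of a structure only the changing bonds, and which of them have an atom in common, decide on membership; 9 non-hydrogen atoms is the largest member's size.

The reactant is one open chain of four carbons, with the reacting carbons C1 and C4 joined to each other in its middle. C4 bears a methyl group, a hydrogen and O6, and O6 carries a second nitrogen, unlabelled, which makes the group on C4 an aminooxy group. C1 bears a methyl group, a hydrogen and N2, the nitrogen of an amino group with its two hydrogens. Both C1 and C4 are stereocentres as drawn. The molecule is neutral and holds no ring. At the saddle point C1, N2, C4 and O6, in that order, form a ring of four atoms. In the product the new bond C4-N2 puts the amino group on C4, and the new bond C1-O6 puts the aminooxy group on C1. Drawn with its stereo marks, the product is the mirror image of the reactant.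

Measured from the minimum at the reactant end of the path, the two barriers share one level, B3LYP-D3(BJ)/def2-SVP in the gas phase, which also gave geometries and harmonic frequencies; in this class one molecule passes through the saddle point. A barrier with zero-point energy is the electronic barrier plus the change in the energy that vibrations retain at absolute zero. -3.4 kcal/mol: that is the correction of this step, whose barrier is 81.8 kcal/mol in electronic energy and 78.4 kcal/mol with zero-point energy. The class is counted over 104 steps: their median correction is -4.0 kcal/mol, and four in five of them fall between -4.6 kcal/mol and -2.8 kcal/mol; the step told here lies inside that range. An estimate for a further step of the class: its electronic barrier with 4.0 kcal/mol taken off, give or take 1.2 kcal/mol; at least four counted steps in five bear that out. Here: 81.8 kcal/mol less 4.0 kcal/mol leaves 77.8 kcal/mol, against 78.4 kcal/mol computed: 0.6 kcal/mol apart, inside the margin.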